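`COC[C:6]1([C:5](=O)[N:2]=[N+:4]=[N-:1])CC1`

Start with what stands in the drawing and accept nothing else yet. The molecule holds a three-membered carbon ring. One ring atom, C6, carries a methoxymethyl group and the carbonyl carbon C5 beside its two ring neighbours. The other two ring atoms are methylene carbons, and neither appears among the bonds that change. C5 holds a doubly bonded oxygen and the azide chain, which runs N2, N4, N1, with N2 bonded to C5. As drawn, N4 bears a positive formal charge and N1 a negative one. So C6 and N2 are both attached to C5, and they have no bond to each other.

The reaction as drawn is `COC[C:6]1([C:5](=O)[N:2]=[N+:4]=[N-:1])CC1>>COC[C:6]1([N:2]=[C:5]=O)CC1.[N:4]#[N:1]`. As drawn, from left to right, this step is a Curtius rearrangement.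

Compare the two sides atom by atom. On the right, C6 is bonded to N2, so C6-N2 forms. C5 has lost C6, so C6-C5 breaks. N2 has lost N4, so N2-N4 breaks. C5-N2 rises to a double bond, and N4-N1 rises to a triple bond. The right-hand side holds the isocyanate `COCC1(N=C=O)CC1` and `[N:4]#[N:1]`, the latter made of N4 and N1. The methoxymethyl group and the ring stand as they did on the left.

That much the drawing settles, and about the energy it says nothing. A sceptic has three things to ask. Where along the path does the transition state lie? Do the bonds change together or one after the other? How high is the barrier? Only a calculation can supply these answers.

Two conventions need fixing before any value. Here, energies are given in electronic energy at B3LYP-D3(BJ)/def2-SVP in the gas phase, unless something else is named, and a barrier is counted from the minimum at the reactant end of the path. Likewise, bond orders are Wiberg bond orders in the IAO basis and charges are IAO charges.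

Now the position of the transition state. The transition state comes at 24% of the stretch of the path in which the bonds change. What do the three labelled bonds look like there? At 24% of the stretch of the path in which the bonds change the electronic energy at B3LYP-D3(BJ)/def2-SVP in the gas phase is 39.8 kcal/mol above the minimum at the reactant end of the path, with C6-N2 at 2.17 Å (bond order 0.17), C6-C5 at 1.57 Å (0.78), N2-N4 at 1.81 Å (0.46). The next demand is a verdict on the progress of the bond changes as a whole. Judged by how far the bond changes have come, the transition state is early. Which bonds does that verdict separate? At the transition state, N2-N4 is further along than C6-N2, and N2-N4 is further along than C6-C5 at the transition state.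

How high is this structure? The climb comes out as a barrier in electronic energy above the minimum at the reactant end of the path at B3LYP-D3(BJ)/def2-SVP in the gas phase that comes to 39.8 kcal/mol. Beside it stands a barrier in electronic energy above the minimum at the reactant end of the path at ωB97M-V/def2-TZVP//B3LYP-D3(BJ)/def2-SVP in the gas phase that comes to 31.2 kcal/mol.

The second question needs the whole path. Does N2-N4 change along with the two bonds at C6, or on its own? Along the path C6-N2 lags behind N2-N4, and along the path C6-C5 lags behind N2-N4. Along the path C6-C5 and C6-N2 change together. A sceptic wants positions for that. N2-N4 reaches half of its change at 17% of the stretch of the path in which the bonds change, C6-C5 reaches half of its change at 45% of that stretch, and C6-N2 reaches half of its change at 50% of that stretch. And the shape of the path? The path has a single stage.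

Then the atom to watch is C6, which stands in both C6-C5 and C6-N2. At 49% of the stretch of the path in which the bonds change the electronic energy at B3LYP-D3(BJ)/def2-SVP in the gas phase is 24.0 kcal/mol above the minimum at the reactant end of the path, with C6-N2 at 1.89 Å (bond order 0.49), C6-C5 at 1.72 Å (0.44), N2-N4 at 2.23 Å (0.06).

One point remains to inspect, near the far side of the stretch, with the same three bonds in view. At 99% of that stretch the energy is -25.1 kcal/mol, with C6-N2 at 1.49 Å (bond order 0.89), C6-C5 at 2.12 Å (0.05), N2-N4 at 2.75 Å (0.01). The point at 99% of that stretch is not the path's end: its energy stands 17.9 kcal/mol above the minimum at the product end of the path. The step as drawn carries a reaction energy in electronic energy between the minima at the two ends of the path at B3LYP-D3(BJ)/def2-SVP in the gas phase that comes to -43.0 kcal/mol. On the same geometries the more reliable ωB97M-V/def2-TZVP gives this step a reaction energy of -51.0 kcal/mol.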